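Notes to self, starting at the reactant end, with the two partners still whole. The ylide is `C/[N+:5]([CH2-:9])=[CH:8]/C#N`: N5 carries a methyl group and the formal positive charge, C9 is the methylene end with the formal negative charge, and C8 is the carbon that bears the cyano group and is drawn double-bonded to N5. The other partner is methyl acrylate, `COC(=O)[CH:1]=[CH2:6]`: C1 is the alkene carbon attached to the ester group, C6 is the unsubstituted methylene end of the alkene.

The product is `COC(=O)[C@@H:1]1[CH2:9][N:5](C)[C@@H:8](C#N)[CH2:6]1`, a five-membered ring containing one nitrogen. Reading the ring round gives C1, C9, N5, C8, C6 and back to C1. Two bonds have to be made. C8-C6 forms, linking the cyano-bearing carbon to the free alkene end. C9-C1 forms, linking the ylide methylene to the ester-bearing carbon. Inside the acrylate, C6-C1 drops to a single bond, and inside the ylide, so does C8-N5. The bond C9-N5 is drawn single in both ylide and ring, so I leave that one to the computed bond orders. The saddle point geometry is labelled endo, with the acrylate s-cis.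

Questions to carry along the path. Where do the atoms of the two new bonds stand near the start of the stretch in which the bonds change, and what is the energy there? Where on that stretch does the transition state lie? How high is the barrier? At which point does each new bond reach the middle of its change? Is there any intermediate on the way? And what do the two new bonds look like near the product end?

Conventions, so that I do not mix things up later: bond orders are Wiberg bond orders in the IAO basis. For the energies, the level is B3LYP-D3(BJ)/def2-SVP in the gas phase and the energies are given in electronic energy, unless something else is named; a barrier is counted from the complex of the two partners.

Start of the stretch. The things to look at are the two carbon-carbon gaps across which the ring has to close, and the energy that goes with them: at 4% of the stretch of the path in which the bonds change the electronic energy at B3LYP-D3(BJ)/def2-SVP in the gas phase is 1.0 kcal/mol above the complex of the two partners, with C8-C6 at 2.65 Å (bond order 0.13), C9-C1 at 2.74 Å (0.09).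

Next thing to look at is the top of the profile. On its position, the transition state lies at 32% of the stretch of the path in which the bonds change. In terms of bond progress, judged by how far the bond changes have come, the transition state is early. The structure there deserves a full look at both gaps: at 32% of the stretch of the path in which the bonds change the electronic energy at B3LYP-D3(BJ)/def2-SVP in the gas phase is 2.8 kcal/mol above the complex of the two partners, with C8-C6 at 2.32 Å (bond order 0.31), C9-C1 at 2.48 Å (0.23). For the height, the geometry level yields a barrier of 2.8 kcal/mol in electronic energy above the complex of the two partners at B3LYP-D3(BJ)/def2-SVP in the gas phase. The single-point check on the same geometries comes out as a barrier of 3.5 kcal/mol in electronic energy above the complex of the two partners at ωB97M-V/def2-TZVP//B3LYP-D3(BJ)/def2-SVP in the gas phase.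

Now the timing of the two new bonds, each taken on its own. For the bond at the cyano-bearing carbon, C8-C6 reaches half of its change at 48% of the stretch of the path in which the bonds change. For the bond at the ester-bearing carbon, C9-C1 reaches half of its change at 57% of that stretch.

On the question of an intermediate, the path has a single stage.

Finally the product end. Look again at the same two contacts, now ring bonds in the making, and at the energy relative to the starting complex: at 96% of the stretch of the path in which the bonds change the electronic energy at B3LYP-D3(BJ)/def2-SVP in the gas phase is 33.7 kcal/mol below the complex of the two partners, with C8-C6 at 1.63 Å (bond order 0.92), C9-C1 at 1.76 Å (0.85).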